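The cyano member: `[CH:7]#[N+:6][NH-:5].C/[CH:8]=[CH:2]/C#N>>C[C@@H:8]1[CH:7]=[N:6][NH:5][C@H:2]1C#N`

The methyl member: `[CH:7]#[N+:6][NH-:5].C/[CH:8]=[CH:2]/C>>C[C@@H:8]1[CH:7]=[N:6][NH:5][C@H:2]1C`

Taken from left to right as drawn, the one reaction is a 1,3-dipolar cycloaddition of a nitrile imine to an alkene and so is the other.

Both reactions start from the same nitrile imine on the left-hand side, a chain of C7, N6 and N5 with a triple bond C7-N6, a positive charge on N6 and a negative charge on N5. Each pairs it with an alkene that has its double bond between C8 and C2 and a methyl group on C8. The right-hand side of each is one molecule, a five-membered ring of C7, N6, N5, C2 and C8. Two new bonds appear there: C7-C8 forms and N5-C2 forms. No bond breaks. C8-C2 drops to a single bond, C7-N6 is drawn as a double bond, and the two formal charges are gone. The one changed group stands on C2: a cyano group in the cyano member, a methyl group in the methyl member. On the left-hand side it is on an alkene carbon, and on the right-hand side on the ring carbon bonded to N5: on both sides directly on an atom whose bonds change.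

Lower means more negative or less positive, and a lower member is named only where the two differ by more than 1.0 kcal/mol; the four reaction energies are computed at B3LYP-D3(BJ)/def2-SVP for the gas phase; right-hand side less left-hand side, taken between the separate, relaxed molecules of the two sides: that is either member's reaction energy; structures are not part of the comparison: reactants and products are those of B3LYP-D3(BJ)/def2-SVP, and so are the harmonic frequencies; the conditions behind a free energy are an ideal gas at 1 atm for each molecule, and 298.15 K; two molecules end as one in both reactions: translation and rotation are given up for vibration, a loss of entropy that the free energy counts and the electronic energy does not.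

Taken in electronic energy, the reaction energy is -56.6 kcal/mol in the cyano member's case and -62.3 kcal/mol in the methyl member's, so that the methyl member lies 5.7 kcal/mol lower.

The cyano member's reaction energy in free energy amounts to -38.0 kcal/mol, the methyl member's to -43.8 kcal/mol: the methyl member is lower in reaction energy by 5.8 kcal/mol.

The difference, the methyl member's reaction energy less the cyano member's, is what a formal exchange would cost or give: the methyl member's reaction forwards together with the cyano member's backwards.

Between electronic energy and free energy the shifts in reaction energy are +18.6 kcal/mol for the cyano member, +18.5 kcal/mol for the methyl member: the difference goes from -5.7 kcal/mol to -5.8 kcal/mol, a change of 0.1 kcal/mol.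

The count for this class covers 149 pairs built from 178 reactions: one reaction energy shifts by 19.2 kcal/mol and a pair's difference by 0.4 kcal/mol (median sizes); in eight pairs out of ten the difference changes by 0.8 kcal/mol at most; 101 pairs can be ranked in electronic energy, and in free energy the ranking is unchanged in 93, reversed in none and lost, as too close, in 8; this pair was itself counted.

Given a further pair from this class, estimate the difference in free energy by the one in electronic energy; eight times out of ten the two lie within 0.8 kcal/mol; the ranking is kept in 93 of 101 ranked pairs; single reaction energies are shifted at least twice as much, 19.2 kcal/mol against 0.4 kcal/mol in the median; the counts compare one setting with the other and give no verdict on the harmonic treatment.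

This pair: a change of 0.1 kcal/mol in the difference, within the 0.8 kcal/mol that covers eight pairs in ten; in electronic energy as in free energy, the lower reaction energy belongs to the methyl member.

How often such an estimate holds was counted on some computed cases of the class; for further cases it may hold less often.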